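The forecaster had the structures, the bonds that change, the level and the medium. It had no number from the calculation: no energy, no length, no bond order. I start where it started.

The step as drawn: `COC(=O)[C:3](=[CH2:5])/[CH:9]=[CH:6]/COC/[CH:1]=[CH:7]/F>>COC(=O)[C:3]1=[CH:9][C@@H:6]2COC[C@H:1]2[C@H:7](F)[CH2:5]1`.

The step drawn here, read from left to right, is an intramolecular Diels-Alder reaction.

I read the drawing. C5 is the methylene end. C3 carries the ester group. C7 carries the fluorine. An ether tether of three atoms links C6 to C1. C5-C7 forms. C6-C1 forms. Those are the two new bonds. C5-C3 drops to a single bond, and so do C9-C6 and C7-C1. C3-C9 rises to a double bond. The product holds a six-membered carbon ring and a five-membered ring with the oxygen in it. The ring fusion at this saddle point is trans. That fixes the structures. Now the forecast.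

The forecaster reasoned that neither partner was strongly activated toward the other. It thought the ester group should make the diene somewhat poor in electrons. It judged the fluorine to be a weak influence on the alkene. It expected the tether to help by holding the two ends near each other. It argued that a trans fusion would cost more than a cis one, and it moved its barrier estimate up on that account.

Then the lengths. The forecaster reasoned that the short bridge would pull C6-C1 in, so that bond should be the shorter of the two. It expected C5-C7 to be the longer because that bond was freer and the fluorine would delay its closure. It pictured both bonds as still unformed and the diene as only partly pyramidalized, and it concluded that the saddle point would sit midway along the path.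

Now the calculation. Barriers are counted from the reactant at its lowest located minimum; unless something else is named they are given in free energy (harmonic, 1 M), in the gas phase, at ωB97M-V/def2-TZVP//B3LYP-D3(BJ)/def2-SVP.

How high is the climb? The calculation gives a barrier in free energy (harmonic, 1 M) above the reactant at its lowest located minimum at ωB97M-V/def2-TZVP//B3LYP-D3(BJ)/def2-SVP in the gas phase that comes to 30.3 kcal/mol. The blind forecast of 28.0 kcal/mol for the barrier in free energy (harmonic, 1 M) above the reactant at its lowest located minimum at ωB97M-V/def2-TZVP//B3LYP-D3(BJ)/def2-SVP in the gas phase lies 2.3 kcal/mol under the calculated value.

Across the whole step comes a -34.5 kcal/mol reaction energy in free energy (harmonic, 1 M) between the separate, relaxed molecules of the two sides at ωB97M-V/def2-TZVP//B3LYP-D3(BJ)/def2-SVP in the gas phase.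

That covers the energies. I move to the saddle point itself. It carries a single imaginary frequency of 480i cm-1. The path runs in one stage. C5-C7 makes up 64% of the stretching of the two forming bonds in the imaginary mode, and C6-C1 makes up 36% of the stretching of the two forming bonds in the imaginary mode.

I take the two new bonds one at a time, starting at the methylene end. The optimised structure has C5-C7 at 2.28 Å at the transition state. The forecast of 2.35 Å for C5-C7 is 0.07 Å longer than the calculated value and counts as a hit.

Now the tether side. Here the geometry shows C6-C1 at 2.25 Å. The forecast of 2.12 Å for C6-C1 is 0.13 Å shorter than the calculated value and counts as a hit.

Side by side, C5-C7 at the transition state, 2.28 Å, and C6-C1, 2.25 Å, are about the same. For scale, the product holds C5-C7 at 1.53 Å at the product end of the path and C6-C1 at 1.53 Å.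

How far have the bonds come? I need a measure for that. By bond order is meant the Wiberg bond order in the IAO basis, by charge the IAO charge, at B3LYP-D3(BJ)/def2-SVP. The bond order of C5-C7 at the transition state, 0.33, and that of C6-C1, 0.29, are about the same. The three bonds drawn double in the reactant show a bond order of 1.49 for C5-C3 at the transition state, a bond order of 1.53 for C9-C6 and a bond order of 1.51 for C7-C1. The bond drawn single there between the two inner carbons shows a bond order of 1.29 for C3-C9.

C5-C7 stands at 33% of its change in bond order, and C6-C1 stands at 30% of its change in bond order. On average the two forming bonds stand at 32% of their change in bond order. The step has a synchronicity of 0.95 at the transition state. At the transition state, C5-C7 and C6-C1 are about equally far along.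

The blind forecast that the transition state would be central does not hold: the saddle point is early.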